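A flat five-membered ring squeezed down to a three-membered one: the forecaster thought at once that this would be a costly step. The starting material is `N[c:7]1[n:1][cH:8][n:5][nH:2]1`, a five-membered ring of two carbons and three nitrogens with an amino group on C7. The product is `[H]/N=N/[C@@H]1N=C1N`. With labels on the reacting atoms the change is written `N[c:7]1[n:1][cH:8][n:5][nH:2]1>>[H]/[N:2]=[N:5]/[C@@H:8]1[N:1]=[C:7]1N`.

The drawings say what has to happen. C7-N2 breaks, and that opens the five-membered ring. C7-C8 forms, which closes a ring of three atoms made of C7, N1 and C8. N5 and N2 are left outside that small ring as a chain hanging from C8, and N2 keeps its hydrogen. Between the two drawings, N5-N2 rises to a double bond. The reacting atoms C7, C8, N5 and N2 make up a ring of four atoms at the transition state.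

The forecaster reasoned that the starting ring would give up the stabilization of its delocalized electrons in this step. It reasoned that the amino group should feed electron density into the ring, and, mistakenly, that this should make the bond from C7 to the ring nitrogen strong and partly double; such donation in fact strengthens the bond from C7 to the amino nitrogen. The forecaster judged that the small-ring product should lie high above the starting ring in energy. From that it concluded that the transition state should look like the product. It expected the new carbon-carbon bond to be largely in place there, and it expected the old carbon-nitrogen bond to be stretched beyond a bonding distance. The forecaster thought the amino group might help the carbon that becomes the imine carbon of the small ring, but it held that this help could not make up for what is given up. It therefore expected a very high barrier.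

Now to what the calculation gives, geometry first. The bond to be broken starts from a C7-N2 distance of 1.36 Å at the reactant end of the path. The saddle point shows C7-C8 at 1.83 Å and C7-N2 at 2.29 Å at the transition state. The new bond ends at a C7-C8 distance of 1.45 Å at the product end of the path. The saddle point has a single imaginary frequency of 676i cm-1, and of the stretching of the two forming and breaking bonds in the imaginary mode, C7-C8 makes up 95%.

How far has each bond gone? A word on terms: by bond order is meant the Wiberg bond order in the IAO basis, by charge the IAO charge, at B3LYP-D3(BJ)/def2-SVP. The calculation finds that C7-N2 stands at 82% of its change in bond order at the transition state, while C7-C8 stands at 47% of its change in bond order. As for the sequence, along the path C7-N2 changes before C7-C8, and the path has a single stage. The nitrogen-nitrogen link of the outgoing chain has an N5-N2 bond order of 1.63 at the transition state. The departing nitrogen carries a charge of -0.17 e on N2 at the reactant end of the path and a charge of -0.35 e on N2 at the transition state.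

With the geometry in hand, the question is how high the climb is. On conventions, what follows is electronic energy at ωB97M-V/def2-TZVP on geometries from B3LYP-D3(BJ)/def2-SVP in the gas phase wherever nothing else is named, with each barrier counted from the minimum at the reactant end of the path. The calculation gives a 103.9 kcal/mol barrier in electronic energy above the minimum at the reactant end of the path at ωB97M-V/def2-TZVP//B3LYP-D3(BJ)/def2-SVP in the gas phase. The choice of method can be checked on one geometry: the same saddle point gives a barrier in electronic energy above the minimum at the reactant end of the path in the gas phase of 101.4 kcal/mol at B3LYP-D3(BJ)/def2-SVP, 104.2 kcal/mol at M06-2X/def2-TZVP and 103.9 kcal/mol at ωB97M-V/def2-TZVP. For the step as a whole the calculation gives a reaction energy of 67.9 kcal/mol in electronic energy between the minima at the two ends of the path at ωB97M-V/def2-TZVP//B3LYP-D3(BJ)/def2-SVP in the gas phase.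

That leaves the four guesses, taken one at a time. On the place of the saddle point along the path, the blind forecast that the transition state would be late holds: the transition state is late. On the new carbon-carbon bond, the blind forecast of 1.85 Å for C7-C8 at the transition state came out 0.02 Å too long, which counts as a hit. On the carbon-nitrogen bond that opens the ring, the forecast of 1.95 Å for C7-N2 came out 0.34 Å too short. On the height of the climb, the blind forecast of 72.0 kcal/mol for the barrier in electronic energy above the minimum at the reactant end of the path at ωB97M-V/def2-TZVP//B3LYP-D3(BJ)/def2-SVP in the gas phase came out 31.9 kcal/mol too low.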